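Notes to self on a pair that differs in one group. Drawn out, the hydroxy member is `C[C:2](C[OH:8])([C:4](O)=[O:6])[CH3:3]>>C[C:2]1([C:4](O)([OH:6])[CH3:3])C[O:8]1` and the methyl member is `C[C:4](=[O:6])[C:2](C)(C[OH:8])[CH3:3]>>C[C:4]([OH:6])([CH3:3])[C:2]1(C)C[O:8]1`. In both reactants C2 is a quaternary carbon that bears the methyl carbon C3, a second methyl group, the hydroxymethyl arm with O8 and H8, and the carbonyl carbon C4 with its oxygen O6. Between reactant and product C4-C3 forms and C2-C3 breaks. C2-O8 forms and closes a three-membered ring. O8-H8 breaks and O6-H8 forms. The varied group sits directly on C4, an atom that gets a new bond; it is a hydroxy group in one member and a methyl group in the other. At the saddle point the reacting atoms make a ring of six atoms in both.

What one would expect from the structures alone: the forecaster reasoned that C4 has to accept the incoming methyl carbon while its carbonyl is disrupted. It thought that a hydroxy group on C4 would donate a lone pair into the carbonyl, and that this would leave C4 a poorer acceptor. The forecaster argued that this donation would be given up at the saddle point. It also judged that the product with two hydroxy groups on one carbon would be a worse trade against its reactant than the tertiary alcohol would be against its own. The forecaster expected the methyl member to have the lower barrier, and it expected the gap to be limited since the ring closure and the proton shift would be shared by both.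

Conventions before any energy: barriers are counted from the reactant as the data set optimised it on its own; unless something else is named they are given in electronic energy, in the gas phase, at B3LYP-D3/TZVP. The energies are the RGD1 data set's own, at B3LYP-D3/TZVP; the set assigned each saddle point to its reaction with a trained classifier and reports no path followed from any of them at a DFT level; bond orders and charges are ours, at B3LYP-D3(BJ)/def2-SVP on the data set's geometries. On which member sits where: the blind forecast that the methyl member would have the lower barrier holds: the barrier in electronic energy at B3LYP-D3/TZVP in the gas phase (above the reactant as the data set optimised it on its own) for the hydroxy member, 81.3 kcal/mol, is higher than that for the methyl member, 71.4 kcal/mol. The pair's difference, stated directly: the barrier in electronic energy at B3LYP-D3/TZVP in the gas phase (above the reactant as the data set optimised it on its own) of the hydroxy member lies 9.9 kcal/mol above that of the methyl member. As for its size, the blind forecast of 4.0 kcal/mol for the gap by which the methyl member would lie below the other, both barriers taken in electronic energy at B3LYP-D3/TZVP in the gas phase (above the reactant as the data set optimised it on its own), came out 5.9 kcal/mol too small.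

Now the two saddle points, one thing at a time. For the vocabulary: by bond order is meant the Wiberg bond order in the IAO basis, by charge the IAO charge, at B3LYP-D3(BJ)/def2-SVP on the data set's geometries. The group stands on C4. The bond to ask about next is C4-C3. In the hydroxy member, C4-C3 is further along than C2-O8 at the transition state of the hydroxy member, and C4-C3 is further along than O6-H8 at the transition state of the hydroxy member. In the methyl member, at the transition state of the methyl member, C2-O8 is less advanced than C4-C3, and at the transition state of the methyl member, C4-C3 is further along than O6-H8. For the breaking carbon-carbon bond of that member: C2-C3 and C4-C3 are about equally far along at the transition state of the methyl member. The proton's two bonds come next: O6-H8 and O8-H8 are about equally far along at the transition state of the hydroxy member, and at the transition state of the methyl member, O6-H8 and O8-H8 are about equally far along. On position, the transition state is central in both members.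

Charges, member against member. On the substituted carbon, the charge on C4 at the transition state of the hydroxy member, 0.43 e, is more positive than that at the transition state of the methyl member, 0.26 e. On the migrating carbon, the charge on C3 at the transition state of the hydroxy member, -0.41 e, is more negative than that at the transition state of the methyl member, -0.38 e. On the ring oxygen, the charge on O8 at the transition state of the hydroxy member, -0.48 e, is more positive than that at the transition state of the methyl member, -0.51 e. For the remainder, the two members are about the same in the mean share of their change in bond order that the several forming and breaking bonds have made, the charge on C2, the charge on H8, the charge on O6 and the synchronicity, all at the transition state. For the energy of the step as a whole, the reaction energy in electronic energy at B3LYP-D3/TZVP in the gas phase (between the molecules of the two sides, each as the data set optimised it on its own) for the methyl member, 23.5 kcal/mol, is lower than that for the hydroxy member, 37.4 kcal/mol.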